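I take the drawn step as it stands: `FC(F)[C:2]#[N+:7][S-:3].FC(F)(F)[N:4]=[CH2:5]>>FC(F)[C:2]1=[N:7][S:3][N:4](C(F)(F)F)[CH2:5]1`. Two bonds have to be made, C2-C5 and S3-N4. No bond has to break outright. C5-N4 drops to a single bond. C2-N7 is drawn triple on the left and double on the right. The difluoromethyl group stays on C2, and the trifluoromethyl group stays on N4. The product `FC(F)C1=NSN(C(F)(F)F)C1` holds a five-membered ring with carbon, nitrogen, sulfur, nitrogen and carbon in it.

The step drawn here, read from left to right, is a 1,3-dipolar cycloaddition of a nitrile sulfide to an imine. This way round is computed here as a rival to the other one; whether partners of these two kinds take it in an experiment is not said here.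

Now I commit to my questions. How high is the barrier? From which point do I count it? What happens to the number when the level changes and the geometries stay? And what does a surrounding solvent do to it? I need a convention before I can answer anything. Unless something else is named, an energy here is an electronic energy at ωB97M-V/def2-TZVP on geometries from B3LYP-D3(BJ)/def2-SVP in the gas phase, and a barrier is counted from the separated molecules. On that convention the saddle point carries a 7.8 kcal/mol barrier in electronic energy above the separated molecules at ωB97M-V/def2-TZVP//B3LYP-D3(BJ)/def2-SVP in the gas phase.

That is one zero. The other is the minimum at the reactant end of the path, the complex of the two partners. I count from there and get a 10.7 kcal/mol barrier in electronic energy above the complex of the two partners at ωB97M-V/def2-TZVP//B3LYP-D3(BJ)/def2-SVP in the gas phase.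

I go back to the level that made the geometries, where the same two zeros exist. Counted from the complex of the two partners the barrier in electronic energy at B3LYP-D3(BJ)/def2-SVP in the gas phase is 5.7 kcal/mol higher than counted from the separated molecules. One caution: in a basis of this size each partner borrows the other's basis functions once the two are close, which lowers the complex and the transition state by a few kcal/mol against the separated molecules (basis-set superposition).

Now I freeze the structures and swap the level alone. Keeping the structures of the saddle point and of the minima on both sides as B3LYP-D3(BJ)/def2-SVP gave them, the barrier in electronic energy above the separated molecules in the gas phase is 2.5 kcal/mol at B3LYP-D3(BJ)/def2-SVP, 5.9 kcal/mol at B3LYP-D3(BJ)/def2-TZVP, 4.7 kcal/mol at PBE0-D3(BJ)/def2-TZVP, 9.8 kcal/mol at ωB97X-D/def2-TZVP and 7.8 kcal/mol at ωB97M-V/def2-TZVP. I set each against the level of the geometries, and I begin with the one that keeps the functional. Going from B3LYP-D3(BJ)/def2-SVP to B3LYP-D3(BJ)/def2-TZVP//B3LYP-D3(BJ)/def2-SVP, in electronic energy in the gas phase, raises the barrier, counted from the separated molecules, by 3.4 kcal/mol. Then I take the other two in turn. Going from B3LYP-D3(BJ)/def2-SVP to PBE0-D3(BJ)/def2-TZVP//B3LYP-D3(BJ)/def2-SVP, in electronic energy in the gas phase, raises the barrier, counted from the separated molecules, by 2.2 kcal/mol. Going from B3LYP-D3(BJ)/def2-SVP to ωB97X-D/def2-TZVP//B3LYP-D3(BJ)/def2-SVP, in electronic energy in the gas phase, raises the barrier, counted from the separated molecules, by 7.3 kcal/mol.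

Solvent comes last, with two models for each of two solvents. Going from the gas phase to a conductor-like polarizable continuum model of acetonitrile at B3LYP-D3(BJ)/def2-SVP, in electronic energy, raises the barrier, counted from the separated molecules, by 1.5 kcal/mol. With the second model, going from the gas phase to the SMD (solvation model based on density) continuum model of acetonitrile at B3LYP-D3(BJ)/def2-SVP, in electronic energy, raises the barrier, counted from the separated molecules, by 1.4 kcal/mol. Now I turn to the other solvent. Going from the gas phase to a conductor-like polarizable continuum model of toluene at B3LYP-D3(BJ)/def2-SVP, in electronic energy, moves the barrier, counted from the separated molecules, by 0.8 kcal/mol, which counts as about the same. With its second model, going from the gas phase to the SMD (solvation model based on density) continuum model of toluene at B3LYP-D3(BJ)/def2-SVP, in electronic energy, raises the barrier, counted from the separated molecules, by 1.2 kcal/mol.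

Where does the step lead? The computed path ends with a -33.9 kcal/mol reaction energy in electronic energy between the minima at the two ends of the path at B3LYP-D3(BJ)/def2-SVP in the gas phase. The same path shows a -46.1 kcal/mol reaction energy in electronic energy between the minima at the two ends of the path at ωB97M-V/def2-TZVP//B3LYP-D3(BJ)/def2-SVP in the gas phase.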